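A: Start with what the forecaster had in hand. It saw the drawn reactant `N[CH2:5][CH2:8][C:1]#[C:4][NH2:7]`, the drawn product `N[CH2:5][C:1]([C-:4]=[NH2+:7])=[CH2:8]`, and the list of bonds that change. It saw no energy, no length and no bond order.

B: And what do the drawings alone say?

A: The aminomethyl carbon C5 moves. C5-C8 breaks and C5-C1 forms. C8 becomes a terminal methylene carbon. In the drawing C4 carries a negative formal charge and N7 a positive one.

B: How did the forecaster get from there to a barrier?

A: The forecaster reasoned that a triple bond and an ordinary single bond would be traded for weaker, charge-separated bonding. It expected the product to lie well above the reactant. The forecaster argued that a saturated migrating carbon has no lone pair or pi system with which it could bridge. It thought that the three-centre arrangement would therefore be poorly stabilised. The forecaster judged that the alkyne would have to bend before C1 could accept the group. From all that a high barrier was expected.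

B: And the geometry?

A: The forecaster inferred that a saddle point below a high-lying product should look like that product. It expected a bridged arrangement, and it expected the forming contact to be the shorter of the two. Its guess for the position was late.

B: Then the optimised saddle point. Is C5 really shared?

A: Three labelled atoms, C5, C8 and C1, form the ring there. On the forming side the optimised structure has a C5-C1 distance of 2.08 Å at the transition state. The forecast of 1.95 Å for C5-C1 came out 0.13 Å too short, which counts as a hit.

B: The breaking side?

A: The bond starts from a C5-C8 distance of 1.55 Å at the reactant end of the path. At the saddle point the geometry shows a C5-C8 distance of 2.26 Å at the transition state. On that distance, the forecast of 2.15 Å for C5-C8 came out 0.11 Å too short, which counts as a hit.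

B: Lengths are one ruler. What about bond orders?

A: A convention comes in here: bond orders are Wiberg bond orders in the IAO basis and charges are IAO charges, at B3LYP-D3(BJ)/def2-SVP. The migrating carbon keeps a bond order of 0.34 for C5-C1 at the transition state and a bond order of 0.36 for C5-C8. The bonds outside the ring have a bond order of 1.93 for C4-C1 and a bond order of 1.34 for N7-C4.

B: How far along is that?

A: C5-C1 has made 34% of its change in bond order, while C5-C8 has made 63% of its change in bond order. The two forming and breaking bonds have made 49% of their change in bond order on average. Concerning where the saddle point lies on the path, the blind forecast that the transition state would be late does not hold: the transition state is central.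

B: Now the energy. On what footing?

A: For the energies, what follows is electronic energy at ωB97M-V/def2-TZVP on geometries from B3LYP-D3(BJ)/def2-SVP in the gas phase wherever nothing else is named, with each barrier counted from the minimum at the reactant end of the path. The path ends at a reaction energy in electronic energy between the minima at the two ends of the path at ωB97M-V/def2-TZVP//B3LYP-D3(BJ)/def2-SVP in the gas phase that comes to 15.4 kcal/mol.

B: And the height of the saddle point?

A: Two other functionals come in as a check, with a barrier of 70.0 kcal/mol in electronic energy above the minimum at the reactant end of the path at B3LYP-D3(BJ)/def2-SVP in the gas phase and a barrier of 77.6 kcal/mol in electronic energy above the minimum at the reactant end of the path at M06-2X/def2-TZVP//B3LYP-D3(BJ)/def2-SVP in the gas phase. The reference calculation yields a barrier of 76.5 kcal/mol in electronic energy above the minimum at the reactant end of the path at ωB97M-V/def2-TZVP//B3LYP-D3(BJ)/def2-SVP in the gas phase. The blind forecast of 66.0 kcal/mol for the barrier in electronic energy above the minimum at the reactant end of the path at ωB97M-V/def2-TZVP//B3LYP-D3(BJ)/def2-SVP in the gas phase came out 10.5 kcal/mol too low.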